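Two bonds change in `C([N:6]1CC[C@@]2(OC)OC(N)=C([C@H]([C@@H]2C1)c1ccc(cc1)Cl)C#N)CC.[Br:4][CH2:8]C=C>>C=C[CH2:8][N@+:6]1(CCC)CC[C@@]2(OC)OC(N)=C(C#N)[C@@H](c3ccc(Cl)cc3)[C@@H]2C1.[Br-:4]`: N6-C8 forms and C8-Br4 breaks. N6 is the ring nitrogen that carries the propyl group, and C8 is the methylene carbon of the allyl bromide, bonded to Br4. In the product N6 bears four carbon substituents and a positive formal charge, and Br4 stands apart as bromide. The drawing shows a substitution of halide by a tertiary amine.

How high is the saddle point between these two sides? For the energies of this text, gas-phase electronic energy is meant, measured from the isolated molecules, where nothing else is named. Coordinates and energies are those of OrbMol v2, which is a neural network potential. The computation returns a barrier of 21.1 kcal/mol in electronic energy above the isolated molecules. The path was followed from one initial conformer.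

Does that height stay the same in another kind of energy? The treatment of low modes after Grimme gives each vibration an entropy between that of a harmonic oscillator and that of a free rotor, closer to the rotor the softer the vibration, while zero-point energy and enthalpy stay harmonic. For this saddle point, the barrier counted from the separated molecules goes up by 14.5 kcal/mol once free energy (Grimme's treatment of low modes, at 298 K and 1 atm) takes the place of electronic energy. That makes a barrier of 35.6 kcal/mol in free energy above the separated molecules.

And does the choice of zero matter? The substrate and the allyl bromide can be taken apart from each other, or in contact at the minimum of the reactant side. With the second choice the computation gives a barrier of 25.5 kcal/mol in electronic energy above the two partners' complex. As a gap between the two zeros, the electronic barrier is 4.4 kcal/mol higher from the complex of the two partners than from the isolated molecules. For free energy the same zero gives a barrier of 27.6 kcal/mol in free energy above the complex of the two partners. The potential approximates ωB97M-V in def2-TZVPD.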